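`CC(C)(C)/[CH:6]=[CH:1]\[CH2:5][N:7]=[N+:3]=[N-:2]>>CC(C)(C)[C@H:6]([CH:1]=[CH2:5])[N:2]=[N+:3]=[N-:7]`

`Fc1cccc(/[CH:6]=[CH:1]\[CH2:5][N:7]=[N+:3]=[N-:2])c1>>Fc1cccc([C@@H:6]([N:2]=[N+:3]=[N-:7])[CH:1]=[CH2:5])c1`

The pair shown is made of two reactions of a single class: from left to right as drawn, a [3,3]-sigmatropic shift of an allylic azide (Winstein rearrangement) each time.

Both members have the same six reacting atoms: carbons C6, C1 and C5 in a chain, and nitrogens N7, N3 and N2 in the azide unit. On the left-hand side of each reaction stands an allylic azide, its azide unit attached through N7 to the methylene carbon C5 at one end of the chain. On the right-hand side stands an isomer, its azide unit attached through N2 to C6 at the other end, with C5 now a terminal methylene end. For the tert-butyl member and the 3-fluorophenyl member alike, the bond N2-C6 is new on the right-hand side and N7-C5 is gone; C5-C1 rises to a double bond and C1-C6 drops to a single bond. The one group that is changed is the substituent on C6: a tert-butyl group in the tert-butyl member, a 3-fluorophenyl group in the 3-fluorophenyl member. On both sides of each reaction this group is bonded directly to C6, one of the atoms whose bonds change, and it stands next to C1 and, on the right-hand side, next to N2.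

Lower means more negative or less positive, and a lower member is named only where the two differ by more than 1.0 kcal/mol; only the medium changes; the reaction energies stay electronic and at B3LYP-D3(BJ)/def2-SVP; a reaction energy is, for both members, the difference between the reactant and the product, each at its lowest located minimum, left-hand side subtracted from right-hand side; structures are not part of the comparison: reactants and products are the gas-phase ones in both media. In the gas phase the reaction energy of the tert-butyl member is -3.2 kcal/mol and that of the 3-fluorophenyl member 2.7 kcal/mol, so that the tert-butyl member lies 5.9 kcal/mol lower. In a conductor-like polarizable continuum model of acetonitrile the tert-butyl member shows a reaction energy of -2.9 kcal/mol, the 3-fluorophenyl member one of 3.0 kcal/mol, so that the tert-butyl member lies 5.9 kcal/mol lower. On paper, the 3-fluorophenyl member's reaction forwards and the tert-butyl member's backwards add up to an exchange, whose energy is the 3-fluorophenyl member's reaction energy less the tert-butyl member's. As the medium changes, the tert-butyl member's reaction energy shifts by +0.3 kcal/mol, the 3-fluorophenyl member's by +0.3 kcal/mol; the difference is +5.9 kcal/mol both times: unchanged to the tenth. For this class the count runs over 71 pairs, which draw on 50 reactions: 0.6 kcal/mol is the median size of a difference's change, 0.6 kcal/mol that of a reaction energy's shift; in eight pairs out of ten the change is 1.5 kcal/mol or less; 51 pairs can be ranked in the gas phase, and in the conductor-like model of acetonitrile the ranking is unchanged in 49, reversed in none and lost, as too close, in 2; this pair was itself counted. If the pair is a new one of this class, take the difference in the conductor-like model of acetonitrile to be its value in the gas phase: within 1.5 kcal/mol of that value eight times out of ten; in 49 of the 51 ranked pairs the lower member stays the same; single reaction energies are shifted no more than differences in this class: 0.6 kcal/mol against 0.6 kcal/mol in the median; the counts compare one setting with the other and give no verdict on the continuum model. In this pair the difference is the same to the tenth at both settings, within the rule's 1.5 kcal/mol; the ranking is the same both times: the tert-butyl member lies lower in the gas phase and in the conductor-like model of acetonitrile.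

How often such an estimate holds was counted on some computed cases of the class; for further cases it may hold less often.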